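The bonds to make and break stand in the reaction as drawn, `C[C:5]1=[CH:3][CH:12]=[C:11](c2ccoc2)[CH2:10][CH2:8]1.[CH2:9]=[CH2:6]>>C[c:5]1[cH:3][cH:12][c:11](-c2ccoc2)[cH:10][cH:8]1.[CH3:9][CH3:6]`: H10-C9 and H8-C6 form, while H10-C10 and C8-H8 break. The step drawn here, read from left to right, is a transfer of two hydrogens from a dihydroarene to an alkene, drawn as one step. Partner A is `C[C:5]1=[CH:3][CH:12]=[C:11](c2ccoc2)[CH2:10][CH2:8]1`, which bears C10, C3, H8, C5, C8, H10, C11 and C12, and partner B is `[CH2:9]=[CH2:6]`, which bears C6 and C9.

Partner A is built on a six-membered ring. C10 and C8 are neighbours in that ring, and each carries one of the two hydrogens that leave. C11, beside C10, bears the furan ring; C5, beside C8, bears the methyl group. In partner B, C9 and C6 are the two ends of one double bond, so each end receives one hydrogen: H10 goes from C10 to C9, and H8 goes from C8 to C6. C9-C6 drops to a single bond. Two questions stand open. Do both hydrogens cross in one event, or does one go while the other waits? And how far has each bond come at the saddle point?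

The geometry comes first. The optimised saddle point has lengths of 1.46 Å for H10-C9 and 1.46 Å for H8-C6 and 1.30 Å for H10-C10 and 1.30 Å for C8-H8 at the transition state. The motion that carries the system across it belongs to a single imaginary frequency of 1429i cm-1.

Lengths give only part of the answer, and a second measure comes in here: bond orders are Wiberg bond orders in the IAO basis and charges are IAO charges, at B3LYP-D3(BJ)/def2-SVP. Does one carbon keep a firmer hold on its hydrogen than the other does? The bond order of H10-C10 at the transition state, 0.55, and that of C8-H8, 0.54, are about the same, and the bond order of H10-C9 at the transition state, 0.38, and that of H8-C6, 0.39, are about the same. The remaining framework belongs to the same step: the ring of partner A shows a C10-C8 bond order of 1.14 at the transition state, and partner B shows a C9-C6 bond order of 1.43.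

Where, then, does the saddle point lie between the two ends? On average the four forming and breaking bonds stand at 41% of their change in bond order, and the transition state is central. What about the whole path? Along the path the bonds change in one stage. Along the path H10-C10 and C8-H8 change together, and along the path H8-C6 and H10-C9 change together.

Which partner gives electrons on the way up? Partner A has given up 0.10 e of charge at the transition state, and partner B has taken up 0.10 e of charge at the transition state.

Now to the energies: here the level is ωB97M-V/def2-TZVP//B3LYP-D3(BJ)/def2-SVP in the gas phase, energies are told in electronic energy and a barrier is measured from the separated molecules, save where something else is named. Which pairing of frontier orbitals has the narrower gap? For this pair of molecules, the gap from the HOMO of partner A to the LUMO of partner B at B3LYP-D3(BJ)/def2-SVP, 5.4 eV, is smaller than the gap from the HOMO of partner B to the LUMO of partner A at B3LYP-D3(BJ)/def2-SVP, 6.5 eV.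

How high is the barrier? The calculation arrives at a barrier of 34.5 kcal/mol at ωB97M-V/def2-TZVP//B3LYP-D3(BJ)/def2-SVP in the gas phase, in electronic energy, above the separated molecules. What does it cost to bend each partner into shape, and what do the bent partners return? The 33.7 kcal/mol of electronic energy to distort partner A, the 10.8 kcal/mol of electronic energy to distort partner B and the electronic interaction energy of -20.5 kcal/mol between them add up to the barrier of 24.0 kcal/mol in electronic energy above the separated molecules at B3LYP-D3(BJ)/def2-SVP in the gas phase.

Where does the step end? It closes with a reaction energy of -36.7 kcal/mol at ωB97M-V/def2-TZVP//B3LYP-D3(BJ)/def2-SVP in the gas phase, in electronic energy, between the separate, relaxed molecules of the two sides.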